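Notes to self on the four-ring closure, starting at the reactant end with every bond still as drawn. The reactant is `C/N=C(N)/C(C)=C/O`, with labels `C/[N:3]=[C:2](N)/[C:8](C)=[CH:7]/O`. N3 carries a methyl group and is doubly bonded to C2. C2 also holds the amino group and is singly bonded to C8. C8 carries a methyl group and is doubly bonded to C7, and C7 bears the hydroxyl group and one hydrogen. So the reacting chain is N3, C2, C8, C7: two double bonds with a single bond between them.

The product is `CC1=C(N)N(C)[C@H]1O`, with labels `C[N:3]1[C:2](N)=[C:8](C)[C@@H:7]1O`. Reading the two drawings side by side gives four changes. C7-N3 forms, and that closes a ring of four atoms. C8-C7 drops to a single bond. C2-C8 rises to a double bond. C2-N3 drops to a single bond. C7 ends up with four different neighbours and is a stereocentre in the product. The reacting atoms at the transition state make up that same ring of four atoms.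

Questions I want answered as I walk along the path. How long is the gap between the two chain ends where the bond changes start, and what does the energy stand at there? Where along the stretch does the transition state lie? How far has the new bond come at that place? How high is the barrier? Does the path run in one stage or in several?

Conventions, so that I do not mix things up when I reread this: the level is B3LYP-D3(BJ)/def2-SVP in the gas phase and the energies are given in electronic energy, unless something else is named; a barrier is counted from the minimum at the reactant end of the path. Also, by bond order is meant the Wiberg bond order in the IAO basis.

On the number of stages, the path has a single stage. That leaves one ridge to locate.

Now the walk. The thing to look at near the start of the stretch is the distance between N3 and C7, the two ends of the chain that have to meet. The calculation gives the following there: 1% into the stretch of the path in which the bonds change, the electronic energy at B3LYP-D3(BJ)/def2-SVP in the gas phase stands at 19.3 kcal/mol above the minimum at the reactant end of the path; C7-N3 is 2.43 Å long (bond order 0.10).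

Next to look at is the top of the ridge, again with an eye on the same pair of atoms and on the bond order between them. As for the location, the transition state comes at 54% of the stretch of the path in which the bonds change. At that place, 54% into the stretch of the path in which the bonds change, the electronic energy at B3LYP-D3(BJ)/def2-SVP in the gas phase stands at 36.1 kcal/mol above the minimum at the reactant end of the path; C7-N3 is 2.02 Å long (bond order 0.48). For the new bond itself, C7-N3 is half changed at 54% of the stretch of the path in which the bonds change. And for the overall placement, judged by how far the bond changes have come, the transition state is central.

That leaves the height of the climb. From the geometry level the calculation gives a 36.1 kcal/mol barrier in electronic energy above the minimum at the reactant end of the path at B3LYP-D3(BJ)/def2-SVP in the gas phase. Single points on the same geometries give a 36.9 kcal/mol barrier in electronic energy above the minimum at the reactant end of the path at ωB97M-V/def2-TZVP//B3LYP-D3(BJ)/def2-SVP in the gas phase.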